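`C[BH-:6](C)[N+:1](c1ccoc1)=[CH2:4]`

Groups at the reacting atoms, straight off the drawing: B6 holds two methyl groups and H6, N1 holds a furan ring, and C4 is a methylene end on N1. The furan is bonded to N1 through a ring carbon one atom removed from the ring oxygen. The reaction as drawn: `C[BH-:6](C)[N+:1](c1ccoc1)=[CH2:4]>>C[B:6](C)[N:1](c1ccoc1)[CH3:4]`. The step drawn here, read from left to right, is a hydride shift from boron to carbon in the Lewis adduct of a borane and an imine. The step starts from the Lewis adduct of the borane and the imine, and the B-N bond stays; the saddle point and the path are computed here for that adduct alone, in the gas phase.

Left-hand molecule: one species with two formal charges, minus on B6 and plus on N1. B6 has four bonds there, and H6 is the only hydrogen on it. C4 carries two hydrogens and is double-bonded to N1. Right-hand molecule: no formal charges. B6 has three bonds, to the two methyl carbons and to N1. C4 now carries three hydrogens, the former H6 among them, and is a methyl group on N1. Bond changes to remember: H6-C4 forms, B6-H6 breaks, and C4-N1 drops to a single bond.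

The barriers told here are electronic energies, all at B3LYP-D3(BJ)/def2-SVP; no structure was relaxed in a solvent model: each such model acts on the gas-phase geometries as they are; a barrier is counted from the reactant at its lowest located minimum. From the gas phase to a conductor-like polarizable continuum model of acetonitrile this step's barrier goes from 25.6 kcal/mol to 27.5 kcal/mol, a shift of +1.9 kcal/mol with the change of medium. With 108 steps of this class counted, the same change of medium shifts the barrier by +2.7 kcal/mol in the median, and by +1.9 kcal/mol to +3.3 kcal/mol in eight of ten; this step is one of the counted; it lies at the lower edge of that span. Should a further step of the class come up, its barrier in the gas phase plus 2.7 kcal/mol stands for the one in the conductor-like model of acetonitrile; the margin that goes with the estimate is 0.8 kcal/mol (so far does the span reach from its median); the margin is on the shift alone, not on how true the continuum model is. With this step's own numbers the rule reads 25.6 kcal/mol plus 2.7 kcal/mol, or 28.3 kcal/mol; computed in the conductor-like model of acetonitrile, the barrier is 27.5 kcal/mol; the gap, 0.8 kcal/mol, lies inside the margin; without the 2.7 kcal/mol of the rule the gap is 1.9 kcal/mol.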